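Take the groups at the reacting atoms, as you see them in this reaction: `Fc1cc(F)cc(/[CH:9]=[CH:4]/[CH2:6][O:2][C:8]#[N:3])c1>>Fc1cc(F)cc([C@@H:9]([N:3]=[C:8]=[O:2])[CH:4]=[CH2:6])c1`. What sits on C9? You find one hydrogen and a phenyl ring with two fluorine atoms, both meta to the ring carbon that holds C9. Next to it stands C4, which carries one hydrogen beside its two carbon neighbours. And C6? That is a methylene carbon with O2 on it, and O2 in turn holds the cyano group, C8 triple-bonded to N3. Apart from hydrogens and the chain itself, then, the one group on a reacting atom is that fluorinated aryl group, and it stands on C9. You can also read the alkene straight off the left-hand side: C4-C9 is drawn as a trans double bond, with the aryl group and C6 on opposite sides. The molecule on the left is an allylic cyanate, and the molecule on the right is an isocyanate.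

As drawn, from left to right, this step is a [3,3]-sigmatropic rearrangement of an allylic cyanate or thiocyanate to an isocyanate or isothiocyanate.

What has to change between the two sides? Follow the atoms round. N3-C9 forms, which joins the nitrogen end of the cyano group to the carbon with the aryl group. O2-C6 breaks, and the methylene carbon parts from oxygen. So one bond forms and one breaks, and four more change their order. C8-O2 rises to a double bond, and N3-C8 drops from a triple to a double bond. That gives you the isocyanate group, now held on C9 through N3. C6-C4 rises to a double bond, and C4-C9 drops to a single bond. So the alkene has moved along the chain, and C6 is now a methylene end. What does C9 carry on the right? It has four different groups: the aryl group, a hydrogen, the isocyanate group and the vinyl group, and it is drawn as a stereocentre. The aryl ring and its two fluorine atoms stay as drawn on both sides. At the saddle point the reacting atoms form a ring of six atoms: N3, C8, O2, C6, C4 and C9. How much of all this has happened by then?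

At B3LYP-D3(BJ)/def2-SVP in the gas phase: electronic energies, counted from the minimum at the reactant end of the path; a bond's progress is the share made of its change in Wiberg bond order between the path's two ends. 13.6 kcal/mol up to the saddle point, -26.3 kcal/mol from end to end of the path. The saddle point in numbers: N3-C9 2.48 Å (bond order 0.16) and O2-C6 2.09 Å (bond order 0.30). There the two forming and breaking bonds have come 40% of their way on the mean; in its class, 162 steps computed alike, the median is 38% and eight of ten lie between 34% and 41%: this step lies at the upper edge of that span. Of these steps the half with a reaction energy of -29.8 kcal/mol or under has its saddle points at a median of 36%, the other half at 40%: in this class the bonds have come less far at the saddle points of the more downhill steps; this step is of the less downhill half. Its class beside two others computed alike, in the order of their median reaction energies; each gives that median and the median of how far the bonds have come at the saddle points: 46 steps of the kind a 1,3-dipolar cycloaddition of a nitrile ylide to an alkyne: -91.5 kcal/mol, 16%; this step's own class, 162 steps: -29.8 kcal/mol, 38%; 49 steps of the kind a loss of carbon monoxide from a pyrrole-2,3-dione to an imidoylketene: +39.7 kcal/mol, 75%. At the more reliable ωB97M-V/def2-TZVP the median reaction energy for the loss of carbon monoxide from a pyrrole-2,3-dione to an imidoylketene would be about +31 kcal/mol in place of +39.7 kcal/mol.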